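On seeing the structures, the forecaster thought of a ring that would stop being aromatic once a small radical added to it. The reaction as drawn is `n1[c:2]([cH:5][c:3](CSc2c(C(=O)Nc3cc(cc(c3)C)C)cccn2)cc1)NC(=O)CC.[CH3:9]>>c1cc(c(nc1)SC[C:3]1=CC=N[C:2](NC(=O)CC)[C@H:5]1[CH3:9])C(=O)Nc1cc(cc(c1)C)C`. The step is an attack of a small carbon radical at a carbon of a six-membered aromatic ring. In the substrate C5 bears only a hydrogen and lies between two substituted ring carbons. C2 carries the amide nitrogen of a propanoyl group, and C3 carries the methylene group of the thioether arm. The one bond drawn as forming is C5-C9. C2-C5 and C5-C3, aromatic ring bonds in the substrate, each falls to a single bond in the product.

The methyl radical should add almost as it adds to benzene, being small and nearly neutral in polarity. The forecaster reasoned that attack at C5 would spread the unpaired electron over C2 and C3. It expected the amide group on C2 to help, since much of the spin should sit at that carbon. The substituent on C3 should stabilize spin there slightly. The forecaster judged that the ring nitrogen would give this position little help. It thought the cost of approach to C5 would be small, since the radical should come in from above the ring plane. The large flexible remainder of the molecule should add a little dispersion attraction and should trim the barrier. The forecaster expected a moderately exothermic step. It reasoned that the transition state should therefore be early, with the forming bond long.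

For the energies, gas-phase electronic energy is meant, measured from the separate molecules. The source of coordinates and energies is the neural network potential OrbMol v2. For this addition the calculation finds a barrier of 5.4 kcal/mol. The blind guess of 8.5 kcal/mol for the barrier came out 3.1 kcal/mol too high. The overall balance of the step comes to a -19.9 kcal/mol reaction energy, between the isolated, relaxed molecules of the two sides. The barrier comes from a single starting conformer.

The geometry comes next, beginning with the two ring bonds at C5, which appear with a C2-C5 length of 1.39 Å in the path's first minimum and C5-C3 measuring 1.38 Å at the reactant end of the path. The same two bonds then show a C2-C5 distance of 1.41 Å at the saddle point and C5-C3 measuring 1.41 Å in the transition state. For this pair the optimised structures then give C2-C5 measuring 1.50 Å at the path's end and C5-C3 measuring 1.50 Å at the end of the path. The new carbon-carbon bond has a C5-C9 separation of 1.55 Å at the path's end. Its counterpart in the saddle-point picture is C5-C9 measuring 2.19 Å at the transition state. The forecast of 2.29 Å for C5-C9 lay 0.10 Å too long. The potential imitates ωB97M-V in def2-TZVPD. The energy of the separated reactants was raised by four tenths of a kcal/mol, a correction fitted to DFT on steps of this kind.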